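`[H]/N=[CH:7]/[O:1][C:8](C)=[C:9]=C`

The ring to look at: C7, O1, C8 and C9, four reacting atoms at the saddle point, in this reaction: `[H]/N=[CH:7]/[O:1][C:8](C)=[C:9]=C>>[H]/N=[CH:7]/[C:9](=C)[C:8](C)=[O:1]`. The class of this step gathers steps that start from one molecule, drawn from a public data set and recomputed at one level, in each of which, as here, a carbon-carbon bond forms, a carbon-oxygen bond breaks, a carbon-oxygen single bond becomes a double bond and a carbon-carbon double bond becomes a single bond. The sorting looks at the changing bonds and at which of them share an atom, at nothing beyond in the molecule; the members hold up to 10 non-hydrogen atoms.

The reactant is one open-chain molecule with two parts joined through O1. On one side stands C7, an imine carbon: it carries one hydrogen, a double bond to a nitrogen that has its own hydrogen, and the single bond to O1. On the other side stands an allene: C8 carries O1 and a methyl group and has a double bond to the central carbon C9, and C9 has a second double bond to a terminal methylene. C7 and C9 have no bond between them in the reactant; the path from one to the other runs through O1 and C8. C9-C7 forms, a new carbon-carbon bond at the central allene carbon. C7-O1 breaks. C8-O1 rises to a double bond, and C8-C9 drops to a single bond. The product is a ketone: O1 is now the carbonyl oxygen on C8, and the imine carbon C7 now bears C9 in place of O1.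

One level throughout, B3LYP-D3(BJ)/def2-SVP, gas phase, geometries and harmonic frequencies included; in this class one molecule passes through the saddle point; each barrier is taken from the minimum at the reactant end of the path. The energy that vibrations keep at absolute zero, the zero-point energy, differs between starting point and saddle point: that difference is added to the electronic barrier. In electronic energy the barrier is 53.0 kcal/mol, with zero-point energy 50.7 kcal/mol: this step's correction comes to -2.3 kcal/mol. Four in five of 79 counted steps of the class show a correction from -3.1 kcal/mol to -1.4 kcal/mol, median -2.3 kcal/mol; this step's correction lies inside that range. With only the electronic barrier of a further step in hand: take off 2.3 kcal/mol, keep 0.9 kcal/mol as margin; at least four of five counted steps lay inside. Checked on this step itself: 50.7 kcal/mol from the rule, 50.7 kcal/mol from the calculation, a distance of 0.0 kcal/mol, inside the margin.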